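`C[B:1](C)[C@H:9]1[CH:4]=[CH:6][CH:7]=[C:3]1C1CC1>>C[B:1](C)[C@@H:4]1[CH:9]=[C:3](C2CC2)[CH:7]=[CH:6]1`

`C[B:1](C)[C@H:9]1[CH:4]=[CH:6][CH:7]=[C:3]1c1cccc(C#N)c1>>C[B:1](C)[C@@H:4]1[CH:9]=[C:3](c2cccc(C#N)c2)[CH:7]=[CH:6]1`

Read from left to right, both reactions drawn here are of one class: each is a [1,5]-sigmatropic shift of a boryl group around a cyclopentadiene ring.

The two structures differ in a single group, the one on C3: the cyclopropyl member has a cyclopropyl group there, and the 3-cyanophenyl member has a 3-cyanophenyl group. Each molecule is a cyclopentadiene, a ring of five carbon atoms with two carbon-carbon double bonds, and it carries a boron atom with two methyl groups on its saturated ring carbon. In both reactants that carbon is C9, which holds B1 and a hydrogen. Going round the ring from C9, the atoms are C4, C6, C7 and C3.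

The bond changes are the same in both members. The B1-C4 bond forms and the B1-C9 bond breaks, so boron passes from C9 to its ring neighbour C4. C9-C3 rises to a double bond, and C6-C7 rises to a double bond. C4-C6 drops to a single bond, and C7-C3 drops to a single bond.

The changed group stands on C3, a ring carbon next to C9 and not bonded to C4. The cyclopropyl group is a three-membered carbon ring joined through one of its carbons. The 3-cyanophenyl group is a benzene ring joined through one carbon, with a cyano group at the meta position.

Each product is an isomer of its reactant, again a cyclopentadiene, with C4 as the saturated ring carbon holding B1 and a hydrogen.

The zero of both barriers is the reactant at its lowest located minimum; which barrier is the lower is said only for gaps over 1.0 kcal/mol; the kind of energy and the level stay the same throughout: electronic energy, at B3LYP-D3(BJ)/def2-SVP; one set of geometries, from the gas phase, serves both media.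

The cyclopropyl member's barrier stands at 3.6 kcal/mol and the 3-cyanophenyl member's at 5.3 kcal/mol in the gas phase, a gap of 1.7 kcal/mol with the cyclopropyl member as the lower.

The barriers in a conductor-like polarizable continuum model of acetonitrile are 3.7 kcal/mol for the cyclopropyl member and 5.3 kcal/mol for the 3-cyanophenyl member; the gap is 1.6 kcal/mol, and the lower barrier is the cyclopropyl member's.

The barriers move by +0.1 kcal/mol for the cyclopropyl member and by 0.0 kcal/mol for the 3-cyanophenyl member between the gas phase and the conductor-like model of acetonitrile: the gap (the 3-cyanophenyl member's barrier less the cyclopropyl member's) goes from +1.7 kcal/mol to +1.6 kcal/mol and so moves by 0.1 kcal/mol.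

With 71 pairs of 53 reactions of this class counted, a barrier's move has a median size of 0.1 kcal/mol, a gap's move one of 0.2 kcal/mol, and eight of ten gaps move by no more than 0.9 kcal/mol; the order that is called in the gas phase, in 45 pairs, stands in the conductor-like model of acetonitrile in 30, is turned round in none and is too close to call in 15; this pair is one of those counted.

With a further pair of the class in view, carry the gap over from the gas phase to the conductor-like model of acetonitrile unchanged and allow 0.9 kcal/mol, which covers eight cases of ten; a barrier by itself moves by 0.1 kcal/mol in the median, no further than a gap (0.2 kcal/mol); these numbers leave aside how near the continuum model comes to the truth.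

This pair's own move of the gap, 0.1 kcal/mol, lies within the 0.9 kcal/mol of eight in ten; the order of the two holds, with the cyclopropyl member the lower in the gas phase as in the conductor-like model of acetonitrile.

How often such an estimate holds was counted on some computed cases of the class; for further cases it may hold less often.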